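`O=[CH:3]C(O)(O)O.C[CH:8]=[CH2:4]`

C4-C3, C8-H3, C3-H3 and C4-C8 are the bonds to sort out in `O=[CH:3]C(O)(O)O.C[CH:8]=[CH2:4]>>C[CH2:8][CH2:4][C:3](=O)C(O)(O)O`. The class of this step gathers steps that start from two molecules, drawn from a public data set and recomputed alike, in each of which, as here, a carbon-carbon bond forms, a carbon-hydrogen bond forms, a carbon-hydrogen bond breaks and a carbon-carbon double bond becomes a single bond. Of a structure only the changing bonds, and which of them have an atom in common, decide on membership; 10 non-hydrogen atoms is the largest member's size. Now the drawing, for my own later use. The left-hand molecule is an aldehyde: C3 carries the doubly bonded oxygen, the hydrogen H3 and a carbon bearing three hydroxyl groups. The right-hand molecule is propene, where C8 is the inner alkene carbon, holding one hydrogen and the methyl group, and C4 is the methylene end. C3-H3 breaks, and H3 crosses to the inner alkene carbon as C8-H3 forms. C4-C3 forms, joining the aldehyde carbon to the methylene end of the alkene, and C4-C8 drops to a single bond. At the saddle point the reacting atoms C3, H3, C8 and C4 form a ring of four atoms. The product is a ketone: C3 has lost its hydrogen and bears a propyl chain through the new bond to C4, C4 has two hydrogens and two carbon neighbours, and C8 has gained H3, giving it two hydrogens beside its methyl group. The geometries come from B3LYP-D3(BJ)/def2-SVP; the barriers, electronic energies in the gas phase, count from the separated molecules. 41.5 kcal/mol at B3LYP/def2-SVP, 35.6 kcal/mol at B3LYP-D3(BJ)/def2-SVP: this step's barrier moves by -5.9 kcal/mol between the two. For that change the class's median is -5.7 kcal/mol over 86 steps computed alike; eight of ten lie between -7.4 kcal/mol and -4.2 kcal/mol; this step lies inside that span. For a next step computed alike expect the barrier at B3LYP-D3(BJ)/def2-SVP within 1.7 kcal/mol of its barrier at B3LYP/def2-SVP plus the class's median: it held in eight of ten or more of these steps. Left as it stands, this step's 41.5 kcal/mol at B3LYP/def2-SVP lies 5.9 kcal/mol from its barrier at B3LYP-D3(BJ)/def2-SVP; adding the median gives 35.8 kcal/mol and leaves 0.2 kcal/mol: within the allowance. The 86 steps counted include this step.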